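Making and breaking in `CC(C)(C(F)(F)F)[C:2]#[CH:3].Cl[B:1](Cl)[Cl:6]>>CC(C)(C(F)(F)F)/[C:2](=[CH:3]/[Cl:6])[B:1](Cl)Cl`: C2-B1 and C3-Cl6 form, and B1-Cl6 breaks. The step drawn here, read from left to right, is a haloboration of an alkyne, boron and the halogen adding to one side over four centres. The alkyne `[CH:3]#[C:2]C(C)(C)C(F)(F)F` is terminal: C3 carries one hydrogen, and C2 carries a quaternary carbon that holds two methyl groups and a trifluoromethyl group. That puts C2 two bonds from the trifluoromethyl carbon, and the quaternary carbon itself has no hydrogen on it. The other reactant, `Cl[B:1](Cl)[Cl:6]`, is boron trichloride: B1 is three-coordinate and carries three chlorines, all alike as drawn, and Cl6 is the one that ends up on carbon. In `CC(C)(/[C:2](=[CH:3]/[Cl:6])[B:1](Cl)Cl)C(F)(F)F` the link between C2 and C3 is drawn as a double bond. C2 now bears boron, with its two remaining chlorines, beside the quaternary carbon; C3 bears Cl6 beside its hydrogen, and B1 and Cl6 stand cis across the double bond. Gas phase, electronic energies, barriers from the separated molecules; the geometries come from B3LYP-D3(BJ)/def2-SVP. Between M06-2X/def2-TZVP and ωB97M-V/def2-TZVP this step's barrier moves by -2.3 kcal/mol: from 20.3 kcal/mol to 18.0 kcal/mol. The moves of 87 steps computed alike in its class have the median -2.5 kcal/mol; the middle eight tenths reach from -3.2 kcal/mol to -1.9 kcal/mol: this step lies inside that span. The class's median added to the barrier at M06-2X/def2-TZVP estimates the barrier at ωB97M-V/def2-TZVP for a next step computed alike, 0.7 kcal/mol being the allowance: among the steps counted the allowance covered eight of ten or more. Taken as it is, this step's barrier at M06-2X/def2-TZVP misses the one at ωB97M-V/def2-TZVP by 2.3 kcal/mol; with the median added it reads 17.8 kcal/mol and misses by 0.2 kcal/mol: within the allowance. This step is one of the 87 steps counted.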